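`COC(=O)[N:8]=[N+:3]=[N-:1].C[C:2]#[C:4]C(F)F`

Bonds N8-C2 and N1-C4 have to be made in `COC(=O)[N:8]=[N+:3]=[N-:1].C[C:2]#[C:4]C(F)F>>COC(=O)[n:8]1[n:3][n:1][c:4](C(F)F)[c:2]1C`. As drawn, from left to right, this step is a 1,3-dipolar cycloaddition of an azide to an alkyne. The azide is a chain of three nitrogens, N8, N3 and N1, with a formal plus charge on N3 and a formal minus charge on the terminal N1. N8, at the other end of the chain, carries a methoxycarbonyl group, a carbonyl carbon bearing a methoxy oxygen. The alkyne has its triple bond between C2 and C4: C2 carries a methyl group, and C4 carries a difluoromethyl group, a carbon with two fluorines and one hydrogen. Nothing is drawn as cut: the atoms of N8-N3, N3-N1 and C2-C4 all stay joined as neighbours in the new ring. That ring is a triazole of three nitrogens and two carbons, with no formal charges, closed by N8-C2 on the methyl-bearing carbon and N1-C4 on the difluoromethyl-bearing carbon. Counted from the complex of the two partners: electronic energies, gas phase, geometries from B3LYP-D3(BJ)/def2-SVP throughout. At B3LYP/def2-SVP this step's barrier is 21.6 kcal/mol, at B3LYP-D3(BJ)/def2-SVP 22.1 kcal/mol: a move by +0.5 kcal/mol. Eight of ten of the 34 steps of its class computed alike show a move between -2.0 kcal/mol and -0.1 kcal/mol, with a median of -1.1 kcal/mol: this step lies over the upper end of that span. The barrier at B3LYP-D3(BJ)/def2-SVP of a next step computed alike is estimated by its barrier at B3LYP/def2-SVP with the class's median added, give or take 1.0 kcal/mol: eight of ten or more of the counted steps lay inside. Left as it stands, this step's 21.6 kcal/mol at B3LYP/def2-SVP lies 0.5 kcal/mol from its barrier at B3LYP-D3(BJ)/def2-SVP; the sum with the median, 20.5 kcal/mol, is 1.6 kcal/mol off, outside the allowance; on this step the median added makes the miss larger, not smaller. This step is not among the 34 steps counted.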